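`C[C:8](Cl)=[CH2:7].O=[N+]([O-])c1ccc([C:10](=[O:5])[O:9][OH:1])cc1>>C[C@:8]1(Cl)[CH2:7][O:1]1.O=[N+]([O-])c1ccc([C:10]([OH:5])=[O:9])cc1`

`C[C:8](C)=[CH2:7].O=[N+]([O-])c1ccc([C:10](=[O:5])[O:9][OH:1])cc1>>C[C:8]1(C)[CH2:7][O:1]1.O=[N+]([O-])c1ccc([C:10]([OH:5])=[O:9])cc1`

As drawn, from left to right, either reaction is an epoxidation of an alkene by a peracid (the Prilezhaev reaction).

Same in both: the oxidant, a peracid with a benzene ring that bears a nitro group para to the carbonyl carbon C10. C10 carries the double-bonded O5 and the peroxy oxygen O9, and O9 is joined to O1, which holds H1. Same in both too: the alkene's methylene carbon C7, double-bonded to C8, and one methyl group on C8.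

Three bonds form: C7-O1 and C8-O1, which put O1 on both alkene carbons, and H1-O5, which puts the hydrogen on the carbonyl oxygen. Two bonds break: O1-H1 and O1-O9. C7-C8 drops to a single bond, C10-O5 drops to a single bond, and O9-C10 rises to a double bond.

The one change is the second substituent on C8: a chlorine atom in the chloro member, a second methyl group in the methyl member. That group sits directly on C8, an atom that gains a bond to O1.

Each alkene ends as an epoxide, a three-membered ring with one oxygen. The chloro member's epoxide is drawn with one configuration at C8. The peracid ends as the matching nitrobenzoic acid in both.

One set of geometries, from the gas phase, serves both media; at 1.0 kcal/mol or less a gap counts as too close to call; electronic energy and the level B3LYP-D3(BJ)/def2-SVP apply to every barrier here; a barrier means, for both members, the height above the separated molecules.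

The barriers in the gas phase are 11.9 kcal/mol for the chloro member and 7.9 kcal/mol for the methyl member; between the two lies a gap of 4.0 kcal/mol, the methyl member being the lower.

In a conductor-like polarizable continuum model of acetonitrile the calculation gives 10.1 kcal/mol for the chloro member and 6.2 kcal/mol for the methyl member; between the two lies a gap of 3.9 kcal/mol, the methyl member being the lower.

Set against the gas phase, the conductor-like model of acetonitrile moves the chloro member's barrier by -1.8 kcal/mol and the methyl member's by -1.7 kcal/mol: the gap (the methyl member's barrier less the chloro member's) goes from -4.0 kcal/mol to -3.9 kcal/mol and so moves by 0.1 kcal/mol.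

For the 539 pairs counted in this class, which 397 reactions make up, a single barrier moves by a median of 1.7 kcal/mol, the gap of a pair by a median of 0.5 kcal/mol, signs left aside; eight of ten gaps stay within 1.3 kcal/mol; among the 380 pairs with a called gap in the gas phase the order is the same in the conductor-like model of acetonitrile for 320, the other way round for 3 and too close to call for 57; this pair is one of those counted.

As for a further pair of this class, the gap in the conductor-like model of acetonitrile is usually found within 1.3 kcal/mol of the gap in the gas phase; against a gap's 0.5 kcal/mol, a barrier's own median move is 1.7 kcal/mol: twice as much or more; the 1.3 kcal/mol comes from the spread of the gaps' moves and says nothing of the error of the continuum model.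

Worked on this pair: a move of 0.1 kcal/mol, within the allowance of 1.3 kcal/mol; and the order stands: the lower barrier is the methyl member's in the gas phase and in the conductor-like model of acetonitrile.

How often such an estimate holds was counted on some computed cases of the class; for further cases it may hold less often.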